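On seeing `[H]/[N:3]=[N:5]/OC[CH:8](O)[OH:4]` and `[NH2:3][NH:5]OC[C:8](=[O:4])O`, the forecaster thought of two hydrogens handed over at once. H8 leaves C8 for N5, and H4 leaves O4 for N3. The bonds C8-H8 and O4-H4 break, N5-H8 and N3-H4 form, and the reacting atoms close a ring of six atoms at the transition state.

How high would the barrier be? The forecaster reasoned that stretching two bonds to hydrogen at once should already be costly. It reasoned further that the tether between N5 and C8 would keep the nitrogen-nitrogen double bond from lining up ideally with the donor carbon, and that this should add to the cost.

Where would the saddle point lie? The forecaster expected a clear thermodynamic push from the new carbonyl group, and it reasoned that the transition state should therefore sit midway along the path.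

What of the lengths? The forecaster judged the bond from carbon to hydrogen to be the harder one to break and expected it to be appreciably stretched. The new bond from N5 to H8 should, in the forecaster's view, still be elongated in a roughly symmetric arrangement.

Now the geometry of the optimised saddle point, beginning with the bond that breaks at carbon. The calculation starts from C8-H8 at 1.12 Å at the reactant end of the path and arrives at C8-H8 at 1.24 Å at the transition state. On this distance, the forecast of 1.38 Å for C8-H8 is 0.14 Å longer than the calculated value and counts as a hit.

The same hydrogen is on its way to nitrogen. The saddle point shows N5-H8 at 1.56 Å, against N5-H8 at 1.02 Å at the product end of the path. The blind forecast of 1.30 Å for N5-H8 at the transition state is 0.26 Å shorter than the calculated value.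

The other hydrogen, H4, travels between O4 and N3. Here the optimised structure has O4-H4 at 1.37 Å and N3-H4 at 1.17 Å.

How far has each bond come? A word on the measures: the bond orders are of Wiberg's kind, in the IAO basis and the charges are IAO charges, at B3LYP-D3(BJ)/def2-SVP. For the hydrogen on carbon, C8-H8 has made 34% of its change in bond order at the transition state, and N5-H8 has made 30% of its change in bond order. For the hydrogen on oxygen, O4-H4 has made 66% of its change in bond order, and N3-H4 has made 67% of its change in bond order. Over the whole set, the four forming and breaking bonds have made 49% of their change in bond order on average. As to the place of the saddle point on the path, the blind forecast that the transition state would be central holds: the saddle point is central.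

The heavy atoms of the ring take part as well. The computed structure carries a bond order of 1.27 for C8-O4 at the transition state and a bond order of 1.47 for N5-N3.

The energies remain. By convention, energies are given in electronic energy at ωB97M-V/def2-TZVP//B3LYP-D3(BJ)/def2-SVP in the gas phase, unless something else is named, and a barrier is counted from the minimum at the reactant end of the path. The two ends of the path are separated by a reaction energy in electronic energy between the minima at the two ends of the path at ωB97M-V/def2-TZVP//B3LYP-D3(BJ)/def2-SVP in the gas phase that comes to -8.3 kcal/mol. The climb to the saddle point comes out as a 52.6 kcal/mol barrier in electronic energy above the minimum at the reactant end of the path at ωB97M-V/def2-TZVP//B3LYP-D3(BJ)/def2-SVP in the gas phase. Set against that figure, the blind forecast of 30.0 kcal/mol for the barrier in electronic energy above the minimum at the reactant end of the path at ωB97M-V/def2-TZVP//B3LYP-D3(BJ)/def2-SVP in the gas phase lies 22.6 kcal/mol under the calculated value.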